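I start with the drawn structure, `O=C[c:10]1[cH:6][cH:4][cH:9][c:2]([O:13][CH2:12][CH:1]=[CH2:3])[cH:5]1`. A six-membered carbon ring carries two groups. C2 bears the ether oxygen O13. C10 bears the aldehyde group. C5 lies between C2 and C10 in the ring and holds one hydrogen. On the oxygen hangs an allyl chain: O13 to the methylene C12, then C1, then the terminal methylene C3.

Now the product, `O=C[C:10]1=[CH:6][CH:4]=[CH:9][C:2](=[O:13])[C@H:5]1[CH2:3][CH:1]=[CH2:12]`. I compare atom by atom. C5-C3 forms. O13-C12 breaks. C2-O13 rises to a double bond, so O13 ends as a ketone oxygen. C12-C1 rises to a double bond. C1-C3 drops to a single bond. The allyl chain has turned round: it was held through C12, now it is held through C3. C5 ends with four single bonds and becomes a stereocentre. The aldehyde group stays as drawn.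

I count the atoms that must close up: C5, C2, O13, C12, C1, C3. They make the ring of six at the transition state, and its shape is a chair. C10, C6, C4 and C9 lie outside that ring.

What would one expect from the structures alone? The forecaster reasoned that this is a sigmatropic shift in which cleavage and bond formation are coupled in a single transition state, so that the path should have one stage. It reasoned that the main cost would be the loss of the benzene ring's stabilization, and that the new carbon-carbon bond and the growing carbonyl would repay it only in part. The forecaster thought that the aldehyde group would draw electron density from the reacting ring carbon and push the barrier up somewhat. It expected the oxygen-carbon bond to change before the carbon-carbon bond. The forecaster argued that the dienone should be a high-energy product, so that the transition state should be late.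

Now I walk the path. Two conventions before any number. For the energies, what follows is electronic energy at B3LYP-D3(BJ)/def2-SVP in the gas phase wherever nothing else is named, with each barrier counted from the minimum at the reactant end of the path. For the bonds, by bond order is meant the Wiberg bond order in the IAO basis, by charge the IAO charge.

I look at the ether link and at the gap between C5 and C3 on the way up: 26% into the stretch of the path in which the bonds change, the electronic energy at B3LYP-D3(BJ)/def2-SVP in the gas phase stands at 23.8 kcal/mol above the minimum at the reactant end of the path; C5-C3 is 2.44 Å long (bond order 0.12), O13-C12 is 1.76 Å long (0.67).

Next question: where does the top lie? In the calculation, the transition state comes at 55% of the stretch of the path in which the bonds change. The top itself comes out as a barrier of 31.8 kcal/mol in electronic energy above the minimum at the reactant end of the path at B3LYP-D3(BJ)/def2-SVP in the gas phase. Beside it I set the second level, which has a barrier of 37.8 kcal/mol in electronic energy above the minimum at the reactant end of the path at ωB97M-V/def2-TZVP//B3LYP-D3(BJ)/def2-SVP in the gas phase.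

How do the two bonds stand at that top? I take it as computed: at the transition state, O13-C12 is further along than C5-C3.

Now I pass the top and look at the same two contacts on the product side: 73% into the stretch of the path in which the bonds change, the electronic energy at B3LYP-D3(BJ)/def2-SVP in the gas phase stands at 28.4 kcal/mol above the minimum at the reactant end of the path; C5-C3 is 1.96 Å long (bond order 0.62), O13-C12 is 2.29 Å long (0.14).

Time to settle accounts. The blind forecast that the path would run in one stage holds: the path runs in one stage. On the height, the blind forecast of 33.0 kcal/mol for the barrier in electronic energy above the minimum at the reactant end of the path at B3LYP-D3(BJ)/def2-SVP in the gas phase lies 1.2 kcal/mol over the calculated value and counts as a hit. As to the place of the saddle point along the path, the blind forecast that the transition state would be late does not hold: judged by how far the bond changes have come, the transition state is central. That leaves the sequence of the two bonds: the forecast that O13-C12 would change before C5-C3 along the path has the numbers leaning its way: they put O13-C12 ahead, though not by enough on every measure for a firm call.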